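What does the step `CC[S@:3](=O)[O:4][CH2:1][C:5]#[C:2]c1ccccc1Cl>>CC[S:3](=O)(=[O:4])[C:2](c1ccccc1Cl)=[C:5]=[CH2:1]` make and break, and what stands at the reacting atoms on each side? C2-S3 has to be made and C1-O4 has to be broken. As drawn, from left to right, this step is a [2,3] rearrangement of a propargyl sulfinate to an allenyl sulfone.

The reactant is built around S3, which is drawn with a defined configuration and carries an ethyl group, an unlabelled doubly bonded oxygen and the singly bonded O4. O4 links S3 to C1, a methylene carbon with two hydrogens. C1 is bonded to C5, C5 is joined by a triple bond to C2, and C2 bears a chlorophenyl ring whose chlorine stands on the ring carbon next to the point of attachment.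

The product is a sulfone. Its S3 carries the ethyl group and two doubly bonded oxygens, one of them O4, and its remaining bond goes to C2. C2 holds the chlorophenyl ring and S3 and is doubly bonded to C5, and C5 is doubly bonded to C1, giving an allene with C1 as its methylene end. C1 and C2 are the two ends of one three-carbon chain: in the reactant that chain hangs on O4 at C1, in the product on S3 at C2.

O4-S3 is single in the reactant and double in the product. C5-C1 is likewise drawn single on the reactant side and double on the product side. C2-C5 is drawn triple on the reactant side and double on the product side.

Each reaction energy is taken between the reactant and the product, each at its lowest located minimum; electronic energies in the gas phase are used throughout; one set of geometries, optimised at B3LYP-D3(BJ)/def2-SVP, serves both levels. At M06-2X/def2-TZVP this step's reaction energy is -7.3 kcal/mol; at ωB97M-V/def2-TZVP it is -11.2 kcal/mol, a shift of -3.9 kcal/mol. Within the class, over 85 counted steps, the shift has its median at -3.1 kcal/mol; -3.6 kcal/mol to -2.5 kcal/mol holds eight of ten; not among those counted, this step lies under that span. As to a further step of the class, the reaction energy at ωB97M-V/def2-TZVP is estimated as the one at M06-2X/def2-TZVP less 3.1 kcal/mol, with a margin of 0.6 kcal/mol, that span's farthest reach from its median; what the margin covers is the shift's spread among the counted steps, not the error of either level. Applied to this step, the rule turns -7.3 kcal/mol into -10.4 kcal/mol (less 3.1 kcal/mol), where ωB97M-V/def2-TZVP gives -11.2 kcal/mol; the difference, 0.8 kcal/mol, is outside the margin; taken over unchanged, the value at M06-2X/def2-TZVP would lie 3.9 kcal/mol from the one at ωB97M-V/def2-TZVP.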